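The question: how does the step `C[C@H:7]1[C:9](=[O:8])[CH2:6][CH:1]=[C:3]1Cc1ccccc1>>C/[CH:7]=[C:3](/Cc1ccccc1)[CH:1]=[CH2:6].[C-:9]#[O+:8]` run, and how high is its barrier? The reactant is a five-membered ring ketone. C9 carries O8 as the carbonyl group and is joined to C7 and C6. C7 bears a methyl group and is joined to C3. C3 bears the benzyl group and a double bond to C1, and C6 is a methylene group joined to C1. C7-C9 and C6-C9 break, and C9 leaves with O8. C7-C3 rises to a double bond, C1-C6 rises to a double bond, C9-O8 rises to a triple bond, and C3-C1 drops to a single bond. As drawn, from left to right, this step is a cheletropic loss of carbon monoxide from a cyclic ketone to a diene.

The forecaster reasoned that one atom leaving the ends of a four-carbon unit would allow a single transition state and no intermediate. It expected C7-C9 to lengthen first and C6-C9 to follow within the same motion. It reasoned that the substituted C7 would carry developing radical character better than the methylene carbon C6. The forecaster reasoned that two strong bonds would have to be substantially broken before the conjugation and the triple bond repaid the cost. It expected the methyl group on C7 and the benzyl group near C3 to trim the barrier somewhat. It also expected a transition state near the middle of the path, with both breaking bonds considerably stretched.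

Now the calculation. Unless something else is named, an energy here is an electronic energy at B3LYP-D3(BJ)/def2-SVP in the gas phase, and a barrier is counted from the minimum at the reactant end of the path. By bond order is meant the Wiberg bond order in the IAO basis, by charge the IAO charge.

C7-C9 and C6-C9 are the bonds to look at. 25% into the stretch of the path in which the bonds change, the electronic energy at B3LYP-D3(BJ)/def2-SVP in the gas phase stands at 40.1 kcal/mol above the minimum at the reactant end of the path; C7-C9 is 1.76 Å long (bond order 0.79), C6-C9 is 1.91 Å long (0.72).

Where does the transition state lie? The transition state lies at 54% of the stretch of the path in which the bonds change. The blind forecast that the transition state would be central does not hold: judged by how far the bond changes have come, the transition state is late. The climb comes out as a 57.4 kcal/mol barrier in electronic energy above the minimum at the reactant end of the path at B3LYP-D3(BJ)/def2-SVP in the gas phase, beside a 60.8 kcal/mol barrier in electronic energy above the minimum at the reactant end of the path at ωB97M-V/def2-TZVP//B3LYP-D3(BJ)/def2-SVP in the gas phase. The blind forecast of 45.0 kcal/mol for the barrier in electronic energy above the minimum at the reactant end of the path at B3LYP-D3(BJ)/def2-SVP in the gas phase was 12.4 kcal/mol too low.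

Do C7-C9 and C6-C9 change together or one after the other? C7-C9 reaches half of its change at 49% of the stretch of the path in which the bonds change, and C6-C9 reaches half of its change at 45% of that stretch. The blind forecast that C7-C9 would change before C6-C9 along the path is one that the numbers lean against: they put C6-C9 ahead, though not by enough on every measure for a firm call. For the shape of the path, the forecast that the path would run in one stage holds: along the path the bonds change in one stage.

C9 is the atom to look at next, with its two bonds to C7 and C6. 97% into the stretch of the path in which the bonds change, the electronic energy at B3LYP-D3(BJ)/def2-SVP in the gas phase stands at 43.1 kcal/mol above the minimum at the reactant end of the path; C7-C9 is 2.59 Å long (bond order 0.07), C6-C9 is 2.70 Å long (0.05). At 97% of that stretch the path is not yet at its end: the energy there lies 13.7 kcal/mol above the minimum at the product end of the path. The calculation puts the step at a 29.4 kcal/mol reaction energy in electronic energy between the minima at the two ends of the path at B3LYP-D3(BJ)/def2-SVP in the gas phase.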